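Put yourself where the forecaster stood, with only the drawing in front of you: `C[N:9](C)C.C1C[CH:2]([Br:3])C1>>C[N+:9](C)(C)[CH:2]1CCC1.[Br-:3]`. The forecaster reasoned that N9 would come in at C2 from the side opposite Br3. As drawn, from left to right, this step is a Menshutkin reaction (an amine with an alkyl halide). Partner A is `C[N:9](C)C`, which bears N9, and partner B is `[Br:3][CH:2]1CCC1`, which bears C2 and Br3.

Now read the drawing with me. Partner B is a four-membered ring with a bromine on one ring carbon, and partner A has three methyl groups on its nitrogen. N9-C2 forms and C2-Br3 breaks in this step.

What would all that mean for the climb? The forecaster reasoned that C2 would be hard to reach from behind, with two ring methylene groups beside it and three methyl groups arriving on N9. Flattening C2 within the ring should cost extra energy as well. The forecaster thought that bromide, as a good leaving group, would help. It concluded that the barrier would still stand above that of a simple primary halide.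

And the geometry? You would expect C2-Br3 to be stretched well past its normal length, while N9-C2 would still be long. The forecaster reasoned that the step would be somewhat uphill in electronic energy, and it concluded that the transition state should be late.

Now let us open the calculation. What follows is electronic energy at ωB97M-V/def2-TZVP on geometries from B3LYP-D3(BJ)/ma-def2-SVP (with p functions on hydrogen) in a conductor-like polarizable continuum model of acetonitrile wherever nothing else is named, with each barrier counted from the separated molecules; the geometries were optimised in that medium too. What does it take to bring the two partners into shape? The electronic distortion energy of partner A at B3LYP-D3(BJ)/ma-def2-SVP (with p functions on hydrogen) in a conductor-like polarizable continuum model of acetonitrile, 0.1 kcal/mol, is smaller than that of partner B, 19.9 kcal/mol. How does the account close? The 0.1 kcal/mol of electronic energy to distort partner A, the 19.9 kcal/mol of electronic energy to distort partner B and the electronic interaction energy of -10.4 kcal/mol between them add up to the barrier of 9.6 kcal/mol in electronic energy above the separated molecules at B3LYP-D3(BJ)/ma-def2-SVP (with p functions on hydrogen) in a conductor-like polarizable continuum model of acetonitrile. For the height this case is judged on, the calculation arrives at a barrier of 15.4 kcal/mol in electronic energy above the separated molecules at ωB97M-V/def2-TZVP//B3LYP-D3(BJ)/ma-def2-SVP (with p functions on hydrogen) in a conductor-like polarizable continuum model of acetonitrile. The blind forecast of 26.0 kcal/mol for the barrier in electronic energy above the separated molecules at ωB97M-V/def2-TZVP//B3LYP-D3(BJ)/ma-def2-SVP (with p functions on hydrogen) in a conductor-like polarizable continuum model of acetonitrile was 10.6 kcal/mol too high.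

Let us go to the bonds, and you can begin with the forming one. The path ends with N9-C2 measuring 1.52 Å at the product end of the path, and the optimised saddle point has N9-C2 measuring 2.44 Å at the transition state. The forecast of 2.10 Å for N9-C2 was 0.34 Å too short. Turn to the bond to bromine, with C2-Br3 measuring 1.99 Å at the reactant end of the path and C2-Br3 measuring 2.53 Å at the transition state. The forecast of 2.52 Å for C2-Br3 was 0.01 Å too short, which counts as a hit.

Which way does charge travel? Look at the orbitals: the gap from the HOMO of partner A to the LUMO of partner B at B3LYP-D3(BJ)/ma-def2-SVP (with p functions on hydrogen), 5.5 eV, is smaller than the gap from the HOMO of partner B to the LUMO of partner A at B3LYP-D3(BJ)/ma-def2-SVP (with p functions on hydrogen), 7.9 eV. The charges are IAO charges and the bond orders are of Wiberg's kind, in the IAO basis, at B3LYP-D3(BJ)/ma-def2-SVP (with p functions on hydrogen). The bromine carries -0.18 e on Br3 at the reactant end of the path and -0.64 e on Br3 at the transition state. The nitrogen, for its part, carries -0.24 e on N9 at the reactant end of the path and -0.17 e on N9 at the transition state. Counted by molecule, partner A has given up 0.21 e of charge at the transition state, and partner B has taken up 0.21 e of charge at the transition state.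

How far have the bonds come at the saddle point? You find a bond order of 0.23 for N9-C2 at the transition state and a bond order of 0.45 for C2-Br3. N9-C2 has covered 23% of the way to its product bond order. C2-Br3 has covered 51% of the way to its product bond order. The two forming and breaking bonds have made 37% of their change in bond order on average. The blind forecast that the transition state would be late does not hold: the saddle point is early.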